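`COC(=O)C[N+:2](=[CH2:5])[O-:6].CN(C)[C:9]#[C:7]C`

Five atoms, C5, N2, O6, C7 and C9, form the ring of reacting atoms at the saddle point of the step `COC(=O)C[N+:2](=[CH2:5])[O-:6].CN(C)[C:9]#[C:7]C>>COC(=O)C[N:2]1[CH2:5][C:9](N(C)C)=[C:7](C)[O:6]1`. The left-hand partner, `[CH2:5]=[N+:2]([O-:6])CC(=O)OC`, has a double bond between N2 and the methylene end C5. N2 carries a formal positive charge and O6 a formal negative charge, and the third substituent on N2 is a methylene group bearing the methyl ester. In the other partner, `C[C:7]#[C:9]N(C)C`, a triple bond joins C9, which bears the dimethylamino group, to C7, which bears a methyl group. Two bonds form: C5-C9 and O6-C7. C5-N2 drops to a single bond, and C9-C7 is drawn as a double bond on the right-hand side, where both formal charges are gone.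

The step drawn here, read from left to right, is a 1,3-dipolar cycloaddition of a nitrone to an alkyne.

The saddle point and the minima on both sides were optimised at B3LYP-D3(BJ)/def2-SVP, and every other level is a single point on those structures. How high does the saddle point stand above the complex? How far does that figure differ at B3LYP/6-31G(d) and at PBE0-D3(BJ)/def2-SVP? What do the three levels give for the two ends of the path?

Energies are given in electronic energy at B3LYP-D3(BJ)/def2-SVP in the gas phase and a barrier is counted from the complex of the two partners, unless something else is named.

The shifts come first, and the opening single-point level is B3LYP/6-31G(d). From B3LYP-D3(BJ)/def2-SVP to B3LYP/6-31G(d)//B3LYP-D3(BJ)/def2-SVP the barrier, counted from the complex of the two partners, rises by 3.5 kcal/mol; both barriers are in electronic energy in the gas phase. The second single-point level uses a different functional on the same structures. From B3LYP-D3(BJ)/def2-SVP to PBE0-D3(BJ)/def2-SVP//B3LYP-D3(BJ)/def2-SVP the barrier, counted from the complex of the two partners, moves by 0.9 kcal/mol: the two values count as about the same; both barriers are in electronic energy in the gas phase.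

The barriers themselves can now be stated, level by level. The barrier in electronic energy above the complex of the two partners in the gas phase, always with the saddle point and the minima on both sides as optimised at B3LYP-D3(BJ)/def2-SVP, comes to 17.3 kcal/mol at B3LYP-D3(BJ)/def2-SVP, 20.8 kcal/mol at B3LYP/6-31G(d) and 16.4 kcal/mol at PBE0-D3(BJ)/def2-SVP.

The remaining question concerns the two ends of the path, the same pair of minima at each level. For the level of the optimisation, the calculation places a reaction energy of -43.9 kcal/mol in electronic energy between the minima at the two ends of the path at B3LYP-D3(BJ)/def2-SVP in the gas phase between them. The opening single-point level gives a reaction energy of -43.1 kcal/mol in electronic energy between the minima at the two ends of the path at B3LYP/6-31G(d)//B3LYP-D3(BJ)/def2-SVP in the gas phase. The second single-point level gives a reaction energy of -51.5 kcal/mol in electronic energy between the minima at the two ends of the path at PBE0-D3(BJ)/def2-SVP//B3LYP-D3(BJ)/def2-SVP in the gas phase.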